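I begin with the drawing: `FC[C:3](CF)=[O+:2][O-:4].Brc1ccc(C[OH:7])cc1>>FC[C:3](CF)([O:2][OH:4])[O:7]Cc1ccc(Br)cc1`. C3 carries two fluoromethyl groups and a double bond to O2. O2 has a formal plus charge and is bonded to O4, which has a formal minus charge. On the other side, O7 carries H7 and a methylene group, and that methylene joins a benzene ring with bromine in the para position. Partner A is `[O-:4][O+:2]=[C:3](CF)CF`, which bears O2, C3 and O4, and partner B is `[OH:7]Cc1ccc(Br)cc1`, which bears O7 and H7. As drawn, from left to right, this step is an addition of the O-H bond of a single water or alcohol molecule across a carbonyl oxide, computed in the gas phase.

Now I list the changes. C3-O7 forms. O7-H7 breaks. O4-H7 forms. C3-O2 drops to a single bond. The fluoromethyl groups sit next to C3, the bromine sits out on the ring, and neither bears a bond that changes. So I have three drawn bonds to track, plus the one at C3-O2.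

I have my questions. How long are these bonds at the saddle point? How far has each one come there? Does the hydrogen transfer run alongside the new bond to carbon, or apart from it? Which partner gives electrons?

I need a scale for progress. By bond order is meant the Wiberg bond order in the IAO basis, by charge the IAO charge, at B3LYP-D3(BJ)/def2-SVP.

I take the geometry now. The saddle point has a single imaginary frequency of 479i cm-1, and the optimised structure there has C3-O7 at 2.01 Å and O4-H7 at 1.42 Å and O7-H7 at 1.09 Å at the transition state. What moves in that mode? Of the stretching of the three forming and breaking bonds in the imaginary mode, O4-H7 makes up 63%.

Next I take progress, bond by bond. C3-O7 has made 34% of its change in bond order at the transition state. O4-H7 has made 24% of its change in bond order. O7-H7 has made 23% of its change in bond order. The bond order of C3-O7 at the transition state, 0.33, and that of O4-H7, 0.30, are about the same. What about the double bond at C3? Here I find a C3-O2 bond order of 1.36 at the transition state.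

I settle the hydrogen next. Along the path O4-H7 and O7-H7 change together. Where on the path am I? The transition state is early, and the path runs in one stage.

I check the electrons. Partner B has given up 0.06 e of charge at the transition state, and partner A has taken up 0.06 e of charge at the transition state.

Now I want the height of the climb. Unless something else is named, an energy here is an electronic energy at ωB97M-V/def2-TZVP on geometries from B3LYP-D3(BJ)/def2-SVP in the gas phase and a barrier is counted from the separated molecules. For the step itself I take a barrier of 10.7 kcal/mol at ωB97M-V/def2-TZVP//B3LYP-D3(BJ)/def2-SVP in the gas phase, in electronic energy, above the complex of the two partners. The calculation gives a barrier of -6.6 kcal/mol at ωB97M-V/def2-TZVP//B3LYP-D3(BJ)/def2-SVP in the gas phase, in electronic energy, above the separated molecules. Counted from the separated molecules this barrier is negative: the two first bind to a complex 17.3 kcal/mol below them, and the saddle point still lies below where they started.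

Where does the step end? It ends with a reaction energy of -48.0 kcal/mol at ωB97M-V/def2-TZVP//B3LYP-D3(BJ)/def2-SVP in the gas phase, in electronic energy, between the separate, relaxed molecules of the two sides.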